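`C=C[C:1]#[N+:3][O-:7].CC(C)N(C)[C:6]#[N:5]>>C=C[c:1]1[n:3][o:7][c:6](N(C)C(C)C)[n:5]1`

`[CH:1]#[N+:3][O-:7].CC(C)N(C)[C:6]#[N:5]>>CC(C)N(C)[c:6]1[o:7][n:3][cH:1][n:5]1`

Taken from left to right as drawn, each of the two reactions is a 1,3-dipolar cycloaddition of a nitrile oxide to a cyano group.

Single change between the two structures: C1 carries a vinyl group in the vinyl member and a hydrogen atom in the hydrogen member. Left-hand side, both members: two separate molecules. One is the nitrile oxide, with a triple bond C1-N3 and with N3 bonded to O7, a formal positive charge on N3 and a formal negative charge on O7. The other is the partner, whose cyano group, the triple bond N5-C6, hangs by C6 from an amine nitrogen bearing a methyl and an isopropyl group. Right-hand side: one molecule, a five-membered ring running C1, N3, O7, C6, N5 and back to C1, with no formal charges. Two bonds are there that the left-hand side lacks: C1-N5 and O7-C6 form. Gone are the two triple bonds: C1-N3 and N5-C6 are now ring bonds. Note for later: the changed group stands directly on C1, one of the atoms whose bonds change, on both sides. On the left C1 is the carbon end of the nitrile oxide; on the right it is the ring carbon between N3 and N5.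

One definition serves both members: right-hand side less left-hand side, taken between the separate, relaxed molecules of the two sides; structures are not part of the comparison: reactants and products are those optimised at B3LYP-D3(BJ)/def2-SVP for both levels; reaction energies are ranked with their signs, the more negative being the lower, and not ranked at 1.0 kcal/mol or less apart; gas phase and electronic energy are common to the four reaction energies.

The vinyl member's reaction energy at B3LYP-D3(BJ)/def2-SVP amounts to -63.6 kcal/mol, the hydrogen member's to -63.4 kcal/mol; with a difference of 0.2 kcal/mol no lower member is named.

At ωB97M-V/def2-TZVP the vinyl member shows a reaction energy of -68.3 kcal/mol, the hydrogen member one of -66.9 kcal/mol: the vinyl member is lower in reaction energy by 1.4 kcal/mol.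

Subtracting the vinyl member's reaction energy from the hydrogen member's gives the energy of a formal exchange: the hydrogen member's reaction forwards, the vinyl member's backwards.

The shifts from B3LYP-D3(BJ)/def2-SVP to ωB97M-V/def2-TZVP are -4.7 kcal/mol (the vinyl member) and -3.5 kcal/mol (the hydrogen member): the difference goes from +0.2 kcal/mol to +1.4 kcal/mol, a change of 1.2 kcal/mol.

Within the class (60 counted pairs from 45 reactions), 0.6 kcal/mol is the median size of a difference's change, 4.6 kcal/mol that of a reaction energy's shift; in eight pairs out of ten the change is 1.3 kcal/mol or less; a lower member can be named at B3LYP-D3(BJ)/def2-SVP in 39 pairs: at ωB97M-V/def2-TZVP the same member is lower in 39, the other in none, and the call is too close in none; this pair was itself counted for the class.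

In the case of one more pair from this class, take the difference at ωB97M-V/def2-TZVP to be its value at B3LYP-D3(BJ)/def2-SVP: within 1.3 kcal/mol of that value eight times out of ten; of the 39 ranked pairs the ranking survives in 39; one reaction energy alone shifts by 4.6 kcal/mol in the median, at least double the 0.6 kcal/mol of a difference; what is measured is the change of level, not the error of either level.

Carried over unchanged, this pair's difference would be off by 1.2 kcal/mol, within the 1.3 kcal/mol allowed; and a ranking is possible at ωB97M-V/def2-TZVP (the vinyl member lower) but not at B3LYP-D3(BJ)/def2-SVP.

How often such an estimate holds was counted on some computed cases of the class; for further cases it may hold less often.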